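Two structures, nothing else: `CO[B:4](OC)[CH2:3][C:8](c1ccccc1Cl)=[O:5]>>CO[B:4](OC)[O:5][C:8](c1ccccc1Cl)=[CH2:3]`. The step drawn here, read from left to right, is a 1,3-shift of boron from carbon to oxygen in an alpha-boryl ketone. The forecaster thought of the carbonyl oxygen O5 before anything else. It pictured O5 folding back onto an electron-deficient boron.

I stop there and read the drawing myself. On the left, B4 carries two methoxy groups and C3. C3 is a methylene carbon joined to C8. C8 bears O5 and the ortho-chlorophenyl ring. On the right, B4 carries three oxygens: the two methoxy oxygens and O5. C3 is now a terminal methylene carbon. Both methoxy groups stay on B4 throughout, and the ring stays on C8. I commit to the bond list. B4-O5 forms. B4-C3 breaks. C3-C8 rises to a double bond. C8-O5 drops to a single bond.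

Now the forecaster's energy argument, one step at a time. The forecaster argued that the two methoxy groups would feed lone-pair density into the empty boron orbital. That donation should dampen the Lewis acidity of B4 and push the barrier up. The forecaster judged that the aryl ring on C8 would help by conjugating with the emerging carbon-carbon double bond. It expected the trade of a boron-carbon bond for a boron-oxygen bond to make the step clearly exothermic. The forecaster concluded that a product so much lower than the reactant should mean an early transition state. B4-C3 should then be stretched only modestly past a normal single bond. B4-O5 should already be fairly short, since the boron should reach readily for the oxygen lone pair. The forecaster inferred a figure for the barrier and a length for each of these two bonds from those points.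

That is all the structures offered. I turn to the calculation, one question at a time. Energy comes up now, and the level is ωB97M-V/def2-TZVP//B3LYP-D3(BJ)/def2-SVP in the gas phase and the energies are given in electronic energy, unless something else is named; a barrier is counted from the reactant at its lowest located minimum. How high is the climb? The step has to clear a 25.3 kcal/mol barrier in electronic energy above the reactant at its lowest located minimum at ωB97M-V/def2-TZVP//B3LYP-D3(BJ)/def2-SVP in the gas phase. The blind forecast of 17.0 kcal/mol for the barrier in electronic energy above the reactant at its lowest located minimum at ωB97M-V/def2-TZVP//B3LYP-D3(BJ)/def2-SVP in the gas phase was 8.3 kcal/mol too low. I take the balance between the two sides next. The two ends are separated by a -12.6 kcal/mol reaction energy in electronic energy between the separate, relaxed molecules of the two sides at ωB97M-V/def2-TZVP//B3LYP-D3(BJ)/def2-SVP in the gas phase.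

What kind of point sits at the top? The saddle point carries a single imaginary frequency of 494i cm-1, and the path runs in one stage. I can trust it as one connected step and go on to the geometry.

How long is the new bond at the top? The optimised structure has a B4-O5 distance of 1.58 Å at the transition state. The forecast of 1.78 Å for B4-O5 was 0.20 Å too long. For scale, the path finishes with a B4-O5 distance of 1.37 Å at the product end of the path.

Now the old bond. The path opens with a B4-C3 distance of 1.60 Å at the reactant end of the path, and the saddle point has a B4-C3 distance of 1.89 Å at the transition state. The forecast of 1.82 Å for B4-C3 was 0.07 Å too short, which counts as a hit.

Lengths alone leave me short of the electrons, so I need a second measure. The charges are IAO charges and the bond orders are of Wiberg's kind, in the IAO basis, at B3LYP-D3(BJ)/def2-SVP. At the saddle point the boron bonds show B4-O5 with a bond order of 0.65 at the transition state and B4-C3 with a bond order of 0.50. In the backbone I find C3-C8 with a bond order of 1.33 and C8-O5 with a bond order of 1.28.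

I take the charges atom by atom, each beside its own starting value. One pair is B4 with a charge of 0.50 e at the reactant end of the path and B4 with a charge of 0.55 e at the transition state. The next pair is C3 with a charge of -0.46 e at the reactant end of the path and C3 with a charge of -0.43 e at the transition state. The third pair is O5 with a charge of -0.42 e at the reactant end of the path and O5 with a charge of -0.41 e at the transition state.

The motion over the top comes next. In that mode, B4-O5 makes up 27% of the stretching of the two forming and breaking bonds in the imaginary mode, and B4-C3 makes up 73% of the stretching of the two forming and breaking bonds in the imaginary mode.

One question remains: how far along the path is this saddle point? B4-O5 stands at 60% of its change in bond order at the transition state, and B4-C3 stands at 45% of its change in bond order. The two forming and breaking bonds have made 53% of their change in bond order on average, with a synchronicity of 0.86 at the transition state. The blind forecast that the transition state would be early does not hold: the saddle point is central.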